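You have two bonds to make in `CCOC(=O)[C:3]#[N+:6][S-:8].C[CH:9]=[O:7]>>CCOC(=O)[C:3]1=[N:6][S:8][O:7][C@H:9]1C`: C3-C9 and S8-O7. Nothing is cut outright. C3-N6 is drawn triple on the left and double on the right, and C9-O7 drops to a single bond. What do these changes build? Count round the new ring: C3, N6, S8, O7, C9 and back to C3, so the product holds a five-membered ring. The ester group stays on C3 and the methyl group stays on C9. And the formal charges? On the left, N6 carries a plus and S8 a minus; in the product as drawn, both are gone.

The step drawn here, read from left to right, is a 1,3-dipolar cycloaddition of a nitrile sulfide to a carbonyl group. This way round is one of two ways in which these two partners could add; calculation alone does not settle which way such partners take in an experiment.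

Where do the geometries come from? The saddle point and the minima on both sides were optimised at B3LYP-D3(BJ)/def2-SVP in the gas phase, and each further level you meet today is a single point on those structures. Two questions are open for you now. How high is the barrier at each level? And what does each level give for the reaction energy?

What follows is electronic energy at B3LYP-D3(BJ)/def2-SVP in the gas phase, with each barrier counted from the separated molecules, wherever nothing else is named. We begin with the level of the geometries, where the calculation has an 11.9 kcal/mol barrier at B3LYP-D3(BJ)/def2-SVP in the gas phase, in electronic energy, above the separated molecules. For the whole step, the same calculation finds a -20.6 kcal/mol reaction energy at B3LYP-D3(BJ)/def2-SVP in the gas phase, in electronic energy, between the separate, relaxed molecules of the two sides.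

Now keep the basis set and take the dispersion term away. What do you see? The saddle point comes out with an 18.6 kcal/mol barrier at B3LYP/def2-SVP//B3LYP-D3(BJ)/def2-SVP in the gas phase, in electronic energy, above the separated molecules. Its partner on the product side is a -14.0 kcal/mol reaction energy at B3LYP/def2-SVP//B3LYP-D3(BJ)/def2-SVP in the gas phase, in electronic energy, between the separate, relaxed molecules of the two sides. Put the two barriers side by side, and here is the dispersion term on its own: at B3LYP-D3(BJ)/def2-SVP, in electronic energy, the D3(BJ) dispersion term lowers the barrier, counted from the separated molecules, by 6.7 kcal/mol.

One level remains, and it brings another functional and another basis set at once. Take ωB97X-D/def2-TZVP and evaluate the same optimised structures. For the saddle point you get a 17.9 kcal/mol barrier at ωB97X-D/def2-TZVP//B3LYP-D3(BJ)/def2-SVP in the gas phase, in electronic energy, above the separated molecules. Across the whole step you get a -27.6 kcal/mol reaction energy at ωB97X-D/def2-TZVP//B3LYP-D3(BJ)/def2-SVP in the gas phase, in electronic energy, between the separate, relaxed molecules of the two sides. How does that barrier stand against the one we began with? With B3LYP-D3(BJ)/def2-SVP as the reference, ωB97X-D/def2-TZVP//B3LYP-D3(BJ)/def2-SVP gives a barrier, counted from the separated molecules, that is 6.0 kcal/mol higher, in electronic energy in the gas phase.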